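Drawn out, the step is `c1(ccccc1)CN1C(c2ccccc2N(S1(=O)=O)COC[C:4]#[CH:2])=O.c1(ccc(cc1)OC)[N:5]=[N+:6]=[N-:1]>>c1(ccccc1)CN1C(c2c(cccc2)N(COC[c:4]2[n:5](-c3ccc(OC)cc3)[n:6][n:1][cH:2]2)S1(=O)=O)=O`. In the substrate, C2 is the terminal alkyne carbon with its hydrogen. C4 is the inner alkyne carbon, joined to a methylene group of an ether chain. That chain runs on to a ring nitrogen of a ring holding a sulfonyl group, a carbonyl group and a benzyl-bearing nitrogen. In the anisyl azide, N5 is the nitrogen on the aryl ring, N6 is the central nitrogen and N1 is the terminal one. In the product, C2-N1 and C4-N5 are new bonds, and C2, C4, N1, N5 and N6 all belong to the triazole ring.

The reaction is a cycloaddition of an azide to a terminal alkyne that gives the 1,5-triazole.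

What barrier would the structures suggest? The forecaster had the structures, the bonds that change, the method and the questions, but no number. The forecaster judged the alkyne to be essentially unactivated. The forecaster reasoned that the ether oxygen would withdraw only slightly and that the sulfonyl ring would be too distant to polarise the triple bond. The forecaster thought that the methoxyaryl group would raise the azide donor level a little and that this would bring no strong benefit with such a poor acceptor. It expected a large distortion cost with small compensation from orbital interaction. The forecaster reasoned that the anisyl azide would bind well to the large substrate and that some of this attraction would be lost in the reactive orientation. It expected a barrier slightly above that of small model partners.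

What bond lengths would the same structures suggest? The forecaster reasoned that the aryl group on N5 and the ether side chain on C4 would repel each other at the saddle point. It expected that pair to stay further apart than the terminal pair, C2 and N1.

What is the barrier?

A neural network potential named OrbMol v2 yielded both energies and geometries. The potential imitates ωB97M-V with def2-TZVPD. A small network trained on similar steps at the potential's target DFT level corrected both geometries and energies.

Barriers count from the complex of both partners, as gas-phase electronic energy. The calculation yields an activation barrier of 26.4 kcal/mol. The blind forecast of 24.0 kcal/mol for the barrier was 2.4 kcal/mol too low. The step as a whole comes with a reaction energy of -66.2 kcal/mol from the first minimum to the last. A single arrangement and conformer of the partners was followed, and a lower one is not ruled out.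

How far have the bonds changed at the saddle point? GFN2-xTB provided the Wiberg bond orders and the charges. The two new bonds show a bond order of 0.29 for C2-N1 at the saddle and a bond order of 0.23 for C4-N5. The alkyne bond shows a bond order of 2.59 for C2-C4. The two azide bonds show a bond order of 1.45 for N5-N6 and a bond order of 2.07 for N6-N1.

How close do the reacting atoms stand? For reference, the new bonds have C2-N1 measuring 1.35 Å at the path's product end and a C4-N5 distance of 1.36 Å at the product end. The computed saddle point has C2-N1 measuring 2.11 Å. The forecast of 2.10 Å for C2-N1 lay 0.01 Å too short. The other new bond shows C4-N5 of length 2.16 Å in the transition structure. The guess of 2.25 Å for C4-N5 proved 0.09 Å too long.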